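A: The forecaster could see the structures, the bonds that change, the level and the medium, and it saw no number of the calculation. The step as drawn is `C[C@@H:1](O)[CH2:5][O:9][CH:8]=[O:2]>>[O+:2]#[C-:8].C[CH2:1]O.[O:9]=[CH2:5]`.

B: What can be read off those structures?

A: C8-H8 breaks and a new bond C1-H8 forms. C1-C5 breaks, O9-C8 breaks, C5-O9 rises to a double bond, and C8-O2 rises to a triple bond. Three molecules leave the step: carbon monoxide from C8 and O2, formaldehyde from C5 and O9, and ethanol around C1, which keeps its methyl and hydroxyl groups.

B: How did the forecaster get from there to a barrier?

A: The forecaster pictured H8 crossing a five-membered ring of C1, C5, O9, C8 and H8. The forecaster reasoned that this ring would force poor overlap between the carbon orbitals that H8 leaves and reaches. It thought that three bonds would have to be largely broken at once. The forecaster judged that the products would offer little thermodynamic pull to lower the saddle. It concluded that these costs would all go into the barrier.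

B: And the saddle itself?

A: The forecaster expected C1-C5 to be stretched beyond its normal length. It expected C1-H8 to be still long, with H8 roughly midway between the two carbons. It reasoned that bond breaking and bond making would be about equally advanced, so the saddle should sit centrally on the path.

B: Then to the calculation. How high is the climb?

A: For everything that comes, the level is ωB97M-V/def2-TZVP//B3LYP-D3(BJ)/def2-SVP in the gas phase and the energies are given in electronic energy, unless something else is named; a barrier is counted from the minimum at the reactant end of the path. The calculation gives a barrier in electronic energy above the minimum at the reactant end of the path at ωB97M-V/def2-TZVP//B3LYP-D3(BJ)/def2-SVP in the gas phase that comes to 94.2 kcal/mol. The blind forecast of 70.0 kcal/mol for the barrier in electronic energy above the minimum at the reactant end of the path at ωB97M-V/def2-TZVP//B3LYP-D3(BJ)/def2-SVP in the gas phase lies 24.2 kcal/mol under the calculated value.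

B: And the step as a whole?

A: The path carries a reaction energy of 26.3 kcal/mol in electronic energy between the minima at the two ends of the path at ωB97M-V/def2-TZVP//B3LYP-D3(BJ)/def2-SVP in the gas phase.

B: What moves at the top of the climb?

A: The motion over the barrier has a single imaginary frequency of 1407i cm-1. C1-H8 makes up 49% of the stretching of the four forming and breaking bonds in the imaginary mode, and C8-H8 makes up 49% of the stretching of the four forming and breaking bonds in the imaginary mode. C1-C5 makes up 1% of the stretching of the four forming and breaking bonds in the imaginary mode, and O9-C8 makes up 1% of the stretching of the four forming and breaking bonds in the imaginary mode.

B: How long is C1-H8?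

A: C1-H8 measuring 1.11 Å at the product end of the path stands beside C1-H8 measuring 1.37 Å at the transition state. The forecast of 1.45 Å for C1-H8 is 0.08 Å longer than the calculated value and counts as a hit.

B: And C1-C5?

A: The stretch runs from C1-C5 measuring 1.53 Å at the reactant end of the path to C1-C5 measuring 2.26 Å at the transition state. The forecast of 2.10 Å for C1-C5 is 0.16 Å shorter than the calculated value.

B: Where does H8 stand between its two carbons, and what of the oxygen end?

A: C8-H8 at the transition state, 1.42 Å, is longer than C1-H8, 1.37 Å. The remaining stretch runs from O9-C8 measuring 1.35 Å at the reactant end of the path to O9-C8 measuring 1.68 Å at the transition state.

B: How far have the bonds come?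

A: By bond order is meant the Wiberg bond order in the IAO basis, by charge the IAO charge, at B3LYP-D3(BJ)/def2-SVP. The two bonds to H8 carry a bond order of 0.44 for C1-H8 at the transition state and a bond order of 0.43 for C8-H8. The bond order of C1-C5 at the transition state, 0.37, is smaller than that of O9-C8, 0.60. The other two bonds show a bond order of 2.18 for C8-O2 at the transition state and a bond order of 1.36 for C5-O9.

B: And the charges on the atoms that H8 touches?

A: On H8 the calculation has 0.08 e on H8 at the reactant end of the path beside 0.15 e on H8 at the transition state. On the carbon it leaves there is 0.41 e on C8 at the reactant end of the path beside 0.26 e on C8 at the transition state.

B: Now the position along the path.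

A: The path has a single stage. C1-H8 has covered 47% of the way to its product bond order at the transition state, and C8-H8 has covered 51% of the way to its product bond order. C1-C5 has covered 62% of the way to its product bond order, and O9-C8 has covered 46% of the way to its product bond order. The four forming and breaking bonds have made 51% of their change in bond order on average. The blind forecast that the transition state would be central holds: the saddle point is central.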